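The forecaster could see the drawn structures and the list of bonds that change, and could see no energy, length or charge from the calculation. The forecaster could only reason toward a barrier and two distances from those drawings.

As drawn, from left to right, this step is a 1,3-dipolar cycloaddition of an azomethine ylide to an alkene.

Partner A is `[CH2-:2]/[N+:1](C)=[CH:8]/C(C)=O`, which bears N1, C2 and C8, and partner B is `[CH2:7]=[CH:6]C(F)(F)F`, which bears C6 and C7. In partner A, N1 carries the positive formal charge and C2, a methylene end, carries the negative one. N1 is also joined to a methyl group and to C8, which bears the acetyl group. In partner B, C6 bears the trifluoromethyl group and C7 is the bare end of the alkene. The two ends of partner A, C2 and C8, each find one carbon of partner B. C8-C7 and C2-C6 are the two new bonds, and C7-C6 and N1-C8 each drop to a single bond. The product has a five-membered ring holding one nitrogen.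

The forecaster reasoned that partner A would be a strongly nucleophilic dipole. It expected the trifluoromethyl group to pull electron density out of the alkene. The electronic match should then be favourable and the barrier should be low. The forecaster also thought that the acetyl group on C8 would temper partner A somewhat by spreading its charge. It concluded that the barrier would stop short of vanishing.

The two new bonds were expected to form unequally. The forecaster reasoned that C2 would be the most electron-rich end of partner A. It expected C6 to be polarised by its trifluoromethyl group, probably mistaking C6 for the electrophilic end, which in such an alkene is usually the far carbon, C7. On the forecaster's premise, the contact C2-C6 should be the shorter of the two at the transition state. C8 should be stabilised and less nucleophilic, and C8-C7 should stay the longer contact. The forecaster reasoned that a strongly exothermic step with a low barrier should have an early transition state. Both distances should stay well above their final bond lengths.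

How high is the barrier, how long are the two contacts at the saddle point, and how far along the path does that point lie? The energies come first. Barriers are counted from the separated molecules; unless something else is named they are given in electronic energy, in the gas phase, at ωB97M-V/def2-TZVP//B3LYP-D3(BJ)/def2-SVP. For the change from one side of the equation to the other, the calculation has a reaction energy of -62.4 kcal/mol in electronic energy between the separate, relaxed molecules of the two sides at ωB97M-V/def2-TZVP//B3LYP-D3(BJ)/def2-SVP in the gas phase. The saddle point comes next. The computed path has a barrier of 5.1 kcal/mol in electronic energy above the complex of the two partners at ωB97M-V/def2-TZVP//B3LYP-D3(BJ)/def2-SVP in the gas phase. For the same saddle point there is also a barrier of -0.6 kcal/mol in electronic energy above the separated molecules at ωB97M-V/def2-TZVP//B3LYP-D3(BJ)/def2-SVP in the gas phase. The blind forecast of 8.0 kcal/mol for the barrier in electronic energy above the separated molecules at ωB97M-V/def2-TZVP//B3LYP-D3(BJ)/def2-SVP in the gas phase came out 8.6 kcal/mol too high.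

Now the geometry of that saddle point. At the acetyl end, the optimised structure has C8-C7 measuring 2.39 Å at the transition state. The forecast of 2.45 Å for C8-C7 came out 0.06 Å too long, which counts as a hit. The methylene end of partner A brings C2-C6 measuring 2.38 Å. The forecast of 2.20 Å for C2-C6 came out 0.18 Å too short. For the same pair, the path ends with C8-C7 measuring 1.56 Å at the product end of the path and C2-C6 measuring 1.57 Å.

The frontier orbitals of the partners come next: the gap from the HOMO of partner A to the LUMO of partner B at B3LYP-D3(BJ)/def2-SVP, 4.4 eV, is smaller than the gap from the HOMO of partner B to the LUMO of partner A at B3LYP-D3(BJ)/def2-SVP, 6.9 eV. The bond orders are of Wiberg's kind, in the IAO basis and the charges are IAO charges, at B3LYP-D3(BJ)/def2-SVP. Between the partners, partner A has given up 0.16 e of charge at the transition state, and partner B has taken up 0.16 e of charge at the transition state.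

How far have the bonds come? The two new contacts carry a bond order of 0.28 for C8-C7 at the transition state and a bond order of 0.27 for C2-C6. The alkene bond and the carbon-nitrogen bond at the methylene end carry a bond order of 1.60 for C7-C6 and a bond order of 1.40 for C2-N1. The two forming bonds have made 26% of their change in bond order on average. At the transition state, C2-C6 and C8-C7 are about equally far along. Along the path the bonds change in one stage. The blind forecast that the transition state would be early holds: the saddle point is early.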